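Which groups sit on or next to the reacting atoms of `N#C[C:2]1=[C:10](C#N)[C@H:9]2[CH2:11][CH2:3][C@@H:4]1[CH:6]=[C:1]2c1ccco1>>N#C[c:2]1[c:10](C#N)[cH:9][c:1](-c2ccco2)[cH:6][cH:4]1.[CH2:11]=[CH2:3]`? The reacting atoms are C9, C4, C11 and C3. C11 and C3 are methylene carbons joined to each other, and C9 and C4 each carry one hydrogen. C9 has two further neighbours: C10, with a cyano group, and C1, with a furan ring attached through the carbon beside the ring oxygen. C4 also has two further neighbours: C2, with the second cyano group, and C6, which carries a hydrogen.

As drawn, from left to right, this step is a retro-Diels-Alder loss of an alkene from a bicyclooctadiene to an arene.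

What is the molecule on the left? The reactant `N#C[C:10]1=[C:2](C#N)[C@H:4]2[CH:6]=[C:1](c3ccco3)[C@@H:9]1[CH2:11][CH2:3]2` is a single bicyclic molecule with C9 and C4 as its bridgeheads. Three two-carbon bridges link them: C10 and C2, joined by a double bond; C1 and C6, joined by a double bond; and the saturated pair C11 and C3. Each pair of bridges closes a six-membered ring.

What stands on the right? There are two molecules. The larger, `N#C[c:2]1[cH:4][cH:6][c:1](-c2ccco2)[cH:9][c:10]1C#N`, is a benzene ring built from C9, C10, C2, C4, C6 and C1, with the two cyano groups and the furan ring as its substituents. The other, `[CH2:11]=[CH2:3]`, is ethene, made up of C11 and C3.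

Which bonds are gone, and which are new? Two bonds break, C9-C11 and C4-C3. C3-C11 rises to a double bond. No atom finds a new partner. The drawn single bonds C9-C10, C9-C1, C2-C4 and C4-C6 and the drawn double bonds C10-C2 and C6-C1 are bonds of the benzene ring on the right.

All energies are electronic energies in the gas phase; reaction energies are differences between the separate, relaxed molecules of the two sides; the two levels differ in how the energy is computed, not in the structures: the geometries are those of B3LYP-D3(BJ)/def2-SVP.

This step's reaction energy is 4.4 kcal/mol at B3LYP-D3(BJ)/def2-SVP and 7.3 kcal/mol at ωB97M-V/def2-TZVP: the reaction energy shifts by +2.9 kcal/mol.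

In this class, with 149 steps counted, the same change of level shifts the reaction energy by +3.6 kcal/mol in the median, by +2.4 kcal/mol to +5.3 kcal/mol in eight of ten; among those counted, this step lies inside that span.

On a further step of the class, add 3.6 kcal/mol to the value at B3LYP-D3(BJ)/def2-SVP, and the result estimates that step's reaction energy at ωB97M-V/def2-TZVP, usually to within 1.7 kcal/mol, that span's farthest reach from its median; such a margin covers the move from one level to the other and says nothing of the error left at the second.

On this step: 4.4 kcal/mol plus 3.6 kcal/mol gives 8.0 kcal/mol; the value computed at ωB97M-V/def2-TZVP is 7.3 kcal/mol; the difference, 0.7 kcal/mol, is inside the margin.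

How often such an estimate holds was counted on some computed cases of the class; for further cases it may hold less often.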